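`Clc1ccc([C:4]#[N+:6][N-:2][C:8]2=[C:3]([CH3:9])CCC2)cc1`

The bond to make is H9-C4 and the bond to break is H9-C9, in the reaction as drawn: `Clc1ccc([C:4]#[N+:6][N-:2][C:8]2=[C:3]([CH3:9])CCC2)cc1>>Clc1ccc(/[CH:4]=[N:6]/[N:2]=[C:8]2/CCC[C:3]2=[CH2:9])cc1`.

As drawn, from left to right, this step is a [1,6] shift of hydrogen from a methyl group, cis to the dipole on the far carbon of the vinyl group, to the nitrile carbon of an N-vinyl nitrile imine, giving an azine. This shift is one of two rival steps of this nitrile imine, and this calculation does not show it to beat the other, ring closure to a 4H-pyrazole.

On the left stands the nitrile imine. C4 carries a benzene ring with chlorine para to it and is triple-bonded to N6, which bears a formal plus charge. N6 is joined to N2, which bears a formal minus charge, and N2 is joined to C8. C8 and C3 are the two ends of a carbon-carbon double bond inside a five-membered all-carbon ring, whose other three members are methylene groups. C3 also carries the methyl group C9, and H9 is one of its three hydrogens. On the right stands the azine, with no formal charges. C4 carries the former H9 and is double-bonded to N6. C3 is a ring carbon bearing C9 as an exocyclic methylene end. C9-C3 rises to a double bond. C8-N2 rises to a double bond. C3-C8 drops to a single bond. N6-C4 drops from a triple to a double bond. H9 leaves one end of the six-atom chain C9, C3, C8, N2, N6, C4 and arrives at the other end.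

Each barrier stands above the reactant at its lowest located minimum; the barriers told here are electronic energies, all at B3LYP-D3(BJ)/def2-SVP; the geometries are those optimised in the gas phase, and a solvent model enters by single-point energies on them. This step's barrier stands at 25.1 kcal/mol in the gas phase and at 24.8 kcal/mol in a conductor-like polarizable continuum model of toluene; the shift with the change of medium is -0.3 kcal/mol. Across the 99 steps counted in this class, the barrier shifts by a median of -0.3 kcal/mol, in eight of ten steps by -0.5 kcal/mol to -0.1 kcal/mol; this step belongs to those counted and lies within that span. For a further step that belongs to this class, the class's rule gives that step's barrier in the conductor-like model of toluene as the one in the gas phase less 0.3 kcal/mol, the margin being 0.2 kcal/mol, the farthest that the span runs from its median; the margin speaks of the shift alone and leaves open whether the continuum model is right; with 0.2 kcal/mol of margin on 0.3 kcal/mol, eight cases of ten share the sign of the shift, while its size runs from -0.5 kcal/mol to -0.1 kcal/mol: which way is settled, how far is not. For the step at hand, 25.1 kcal/mol less 0.3 kcal/mol gives 24.8 kcal/mol, the very value computed in the conductor-like model of toluene, to the tenth; had nothing been taken off, 0.3 kcal/mol would lie between the two.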